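Which groups sit on the reacting atoms? In `C[C:9](N)=[O:1]`, C9 is a carbonyl carbon: it carries a methyl group and an amino group, and O1 is double-bonded to it. In `NN=[CH2:5]`, C5 is a methylene end with two hydrogens, H5 among them, and a double bond to a nitrogen that carries an amino group. Neither molecule bears a formal charge as drawn.

What does the step make of these two molecules? It is drawn as `C[C:9](N)=[O:1].NN=[CH2:5]>>C[C:9](N)([OH:1])/[CH:5]=N\N`.

By its class are meant the steps of two public data sets, computed anew, that share its pattern of bonds formed, broken and changed in order between the same elements.

Which bonds change? Two bonds form and one breaks. C9-C5 is a new bond, and it joins the two molecules. O1-H5 is a new bond as well. The C5-H5 bond breaks, so H5 is bonded to C5 on the left of the arrow and to O1 on the right. C9-O1 drops to a single bond.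

Which atoms take part in the ring? The bonds that change run round C9, O1, H5 and C5, and at the saddle point these reacting atoms form a ring of four atoms.

Which bonds stay as they are? The methyl group and the amino group on C9 appear on both sides as drawn. So do the carbon-nitrogen double bond at C5 and the amino group on that nitrogen.

What is new in the product? A single molecule now stands where there were two. C9 bears a hydroxyl group, whose hydrogen is H5, and has C5 as its new neighbour. C5 is left with one hydrogen.

Both barriers are electronic energies in the gas phase, counted from the separated molecules, on geometries from B3LYP-D3(BJ)/def2-SVP. This step's barrier reads 76.0 kcal/mol at B3LYP/def2-SVP and 70.4 kcal/mol at B3LYP-D3(BJ)/def2-SVP, a move by -5.6 kcal/mol. In its class, 89 steps computed alike, the same change comes to -4.8 kcal/mol in the median and to between -6.6 kcal/mol and -3.8 kcal/mol in eight of ten: this step lies inside that span. What to allow for on a next step of this class computed alike: 1.8 kcal/mol around the barrier at B3LYP/def2-SVP with the class's median added, as in eight of ten or more of these steps. For this step the sum is 71.2 kcal/mol and the barrier at B3LYP-D3(BJ)/def2-SVP 70.4 kcal/mol: 0.8 kcal/mol apart, within the allowance; without the median added the miss is 5.6 kcal/mol; this step is itself among the 89 steps counted.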